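`CC[C:1](C)=[N+:4]=[N-:9].C[C:5]#[C:8]CC#N>>CC[C@@:1]1(C)[N:4]=[N:9][C:5](C)=[C:8]1CC#N`

`CC[C:1](C)=[N+:4]=[N-:9].CC(=O)OC[C:8]#[C:5]C>>CC[C@:1]1(C)[N:4]=[N:9][C:5](C)=[C:8]1COC(C)=O`

The pair shown is made of two reactions of a single class: each time, from left to right as drawn, a 1,3-dipolar cycloaddition of a diazo compound to an alkyne.

One group is swapped between the two drawings: the cyanomethyl member has a cyanomethyl group on C8, and the acetoxymethyl member has an acetoxymethyl group on that same carbon. The left-hand side of each reaction holds two molecules. One is the diazo compound, the same in both members, with its diazo carbon C1 carrying a methyl and an ethyl group and joined through N4 to the end nitrogen N9; N4 bears a plus charge and N9 a minus charge. The other is an alkyne, with its triple bond between C5 and C8. The right-hand side of each reaction is one molecule, a five-membered ring of C1, N4, N9, C5 and C8. In both members C1-C8 forms and N9-C5 forms. C1-N4 drops to a single bond, C8-C5 drops to a double bond, and the two formal charges are gone. The swapped group stands directly on C8 on both sides, an atom whose bonds change: an alkyne carbon on the left, a ring carbon on the right. Its methylene carbon is the atom next to C8, and the cyano group or the ester oxygen lies one atom further off.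

What is compared throughout is the electronic reaction energy in the gas phase; a difference of 1.0 kcal/mol or less is too close to call; above that, the lower reaction energy is the more negative or less positive one; for both members the reaction energy is taken between the separate, relaxed molecules of the two sides, right-hand side less left-hand side; the structures of reactants and products were optimised once, at B3LYP-D3(BJ)/def2-SVP, and both levels use them.

At B3LYP-D3(BJ)/def2-SVP the reaction energy of the cyanomethyl member is -58.1 kcal/mol and that of the acetoxymethyl member -59.4 kcal/mol: the acetoxymethyl member is lower in reaction energy by 1.3 kcal/mol.

At B3LYP-D3(BJ)/def2-TZVP, -53.0 kcal/mol is computed as the reaction energy of the cyanomethyl member, -52.7 kcal/mol as that of the acetoxymethyl member: a difference of 0.3 kcal/mol, too close to call.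

The difference, the acetoxymethyl member's reaction energy less the cyanomethyl member's, is what a formal exchange would cost or give: the acetoxymethyl member's reaction forwards together with the cyanomethyl member's backwards.

The shifts from B3LYP-D3(BJ)/def2-SVP to B3LYP-D3(BJ)/def2-TZVP are +5.1 kcal/mol (the cyanomethyl member) and +6.7 kcal/mol (the acetoxymethyl member); the difference was -1.3 kcal/mol and becomes +0.3 kcal/mol: a change of 1.6 kcal/mol.

The count for this class covers 566 pairs built from 491 reactions: signs aside, the median is 5.3 kcal/mol for a reaction energy's shift and 0.6 kcal/mol for a difference's change, and 1.2 kcal/mol bounds the change in eight pairs out of ten; a lower member is named at B3LYP-D3(BJ)/def2-SVP in 448 pairs; at B3LYP-D3(BJ)/def2-TZVP that member stays lower in 390, gives way in 3, and the call is too close in 55; the pairs counted for the class include this pair.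

On a further pair from this class, take the difference at B3LYP-D3(BJ)/def2-TZVP to be its value at B3LYP-D3(BJ)/def2-SVP: within 1.2 kcal/mol of that value eight times out of ten; the lower member stays the lower in 390 of 448 pairs that can be ranked; for a single reaction energy the median shift is 5.3 kcal/mol: at least twice a difference's 0.6 kcal/mol; the counts compare one setting with the other and give no verdict on either level.

This pair's own difference changes by 1.6 kcal/mol between the two settings, outside the rule's 1.2 kcal/mol; and a ranking is possible at B3LYP-D3(BJ)/def2-SVP (the acetoxymethyl member lower) but not at B3LYP-D3(BJ)/def2-TZVP.

How often such an estimate holds was counted on some computed cases of the class; for further cases it may hold less often.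

On the same geometries the more reliable ωB97M-V/def2-TZVP gives reaction energies of -62.0 kcal/mol for the cyanomethyl member and -62.2 kcal/mol for the acetoxymethyl member.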